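Which bonds have to be made and broken in `COC(OC)[C:5](=[O:7])[CH:2]=[C:9]=[O:10].[CH:8]#[CH:4]>>COC(OC)[c:5]1[o:7][cH:8][cH:4][c:9](=[O:10])[cH:2]1`?

The step drawn here, read from left to right, is a [4+2] cycloaddition of an alpha-oxoketene with an alkyne to a 4H-pyran-4-one. Two bonds have to be made, O7-C8 and C9-C4, and the drawing has none to break. The alpha-oxoketene `COC(OC)[C:5](=[O:7])[CH:2]=[C:9]=[O:10]` has a chain of four atoms that matters here: O7, C5, C2 and C9. O7 is the ketone oxygen, doubly bonded to C5. C5 also bears the dimethoxymethyl group, a carbon with one hydrogen and two methoxy groups. C2 carries one hydrogen and is doubly bonded to C9, and C9 is doubly bonded to O10 as well. The partner `[CH:8]#[CH:4]` is acetylene, with C8 and C4 joined by a triple bond and one hydrogen on each. O7 and C9, the two ends of the chain, take up C8 and C4, and a six-membered ring closes in `COC(OC)[c:5]1[cH:2][c:9](=[O:10])[cH:4][cH:8][o:7]1`, running O7, C5, C2, C9, C4, C8. Inside this ring, C5-C2 rises to a double bond, while O7-C5 and C2-C9 each drop to a single bond. C8-C4 drops to a double bond.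

Each barrier stands above the separated molecules; the structures are the gas-phase ones throughout, and a solvent model is laid on them in single-point calculations; all barriers rest on electronic energies from B3LYP-D3(BJ)/def2-SVP. The barrier of this step is 16.6 kcal/mol in the gas phase, 17.9 kcal/mol in a conductor-like polarizable continuum model of toluene, a shift of +1.3 kcal/mol with the change of medium. Among the steps counted for the class, 277 in all, the median of the shifts is +1.4 kcal/mol, and +0.8 kcal/mol to +1.8 kcal/mol is the span of eight in ten; this step is one of the counted; it lies within that span. Turning to a further step of this class, the barrier in the conductor-like model of toluene is estimated as the one in the gas phase plus 1.4 kcal/mol; the margin on that is 0.6 kcal/mol, the span's greatest distance from the median; no error of a continuum model is in that margin, only the spread of the shift. Taking this step as the case, 16.6 kcal/mol plus 1.4 kcal/mol is 18.0 kcal/mol, while the conductor-like model of toluene gives 17.9 kcal/mol, so that 0.1 kcal/mol lies between the two, inside the margin; with nothing added the gap would be 1.3 kcal/mol.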